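Let us put both partners on the board and read what is drawn. The first is `C1CC1[C:9]#[N+:8][O-:2]`: a linear unit of three atoms, C9, N8 and O2, with the formal positive charge on N8 and the formal negative charge on O2. C9 carries a cyclopropyl ring and nothing else. The second is `O=C[C:1](Cl)=[CH2:4]`: an alkene whose inner carbon, C1, bears both a chlorine and an aldehyde group, while its outer carbon, C4, is a plain methylene end. We have one alkene carbon with two substituents and one with none, and a three-atom unit with a carbon terminus and an oxygen terminus.

The product is `O=C[C@@:1]1(Cl)[C:9](C2CC2)=[N:8][O:2][CH2:4]1`. Reading the labels, C9-C1 forms and O2-C4 forms. These are the two new bonds, and with them a five-membered ring closes in the product, holding C1, C9, N8, O2 and C4. As drawn, C9-N8 drops to a double bond, and C1-C4 drops to a single bond. C1 ends up as a stereocentre with four different neighbours: chlorine, the aldehyde carbon, C9 and C4. The carbon terminus goes to the substituted alkene carbon and the oxygen terminus to the methylene end.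

What is open, then? How long are the two new contacts at different places along the way, and how much bonding do they carry there? Where on the path does the transition state lie? How high is the climb? And is there any stop on the way?

Two conventions go up in the corner of the board. For the energies: unless something else is named, an energy here is an electronic energy at B3LYP-D3(BJ)/def2-SVP in the gas phase, and a barrier is counted from the complex of the two partners. For the bonding: by bond order is meant the Wiberg bond order in the IAO basis, by charge the IAO charge.

Now we walk the path from the reactant end, keeping our eyes on the two gaps that have to close, the one between the cyclopropyl-bearing carbon and the chlorinated carbon, and the one between the oxygen and the methylene end. In the calculation, 24% into the stretch of the path in which the bonds change, the electronic energy at B3LYP-D3(BJ)/def2-SVP in the gas phase stands at 11.7 kcal/mol above the complex of the two partners; C9-C1 is 2.43 Å long (bond order 0.12), O2-C4 is 2.22 Å long (0.20).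

The next thing to look for is the top. On its location, the transition state comes at 40% of the stretch of the path in which the bonds change, and judged by how far the bond changes have come, the transition state is early. The reacting atoms there form a ring of five atoms, and the aldehyde carbonyl group is s-cis to the reacting C1-C4 double bond. For the height, the path's own level gives a barrier of 13.9 kcal/mol in electronic energy above the complex of the two partners at B3LYP-D3(BJ)/def2-SVP in the gas phase. A single-point energy on the same geometry yields a barrier of 15.5 kcal/mol in electronic energy above the complex of the two partners at ωB97M-V/def2-TZVP//B3LYP-D3(BJ)/def2-SVP in the gas phase.

Beyond the top we ask when each new bond passes the midpoint of its own change. The computed bond orders say that C9-C1 reaches half of its change at 58% of the stretch of the path in which the bonds change, and that O2-C4 reaches half of its change at 51% of that stretch.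

Is there a resting place anywhere between the two ends? On that, the path has a single stage.

What remains is the product end, where we look at the same two contacts once again, now as members of the closed ring, and at where the energy stands relative to our zero. Computed there, 98% into the stretch of the path in which the bonds change, the electronic energy at B3LYP-D3(BJ)/def2-SVP in the gas phase stands at 25.6 kcal/mol below the complex of the two partners; C9-C1 is 1.62 Å long (bond order 0.90), O2-C4 is 1.52 Å long (0.89).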